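In the reaction `C/[N+:7]([CH2-:2])=[CH:4]\C#N.FC(F)(F)[C:8]#[CH:6]>>C[N:7]1[CH2:2][C:8](C(F)(F)F)=[CH:6][C@H:4]1C#N`, a cyano group sits on C4 of the left-hand molecule, and C4 also carries one hydrogen. A methyl group sits on N7, the atom bonded to both C4 and C2, and C2 is a methylene end with two hydrogens. In the right-hand molecule, a trifluoromethyl group sits on C8, while C6 carries one hydrogen. The step drawn here, read from left to right, is a 1,3-dipolar cycloaddition of an azomethine ylide to an alkyne.

The ylide `[CH2-:2]/[N+:7](C)=[CH:4]/C#N` offers a chain of three reacting atoms, C2, N7 and C4. As drawn, this chain has a positive formal charge on N7 and a negative formal charge on C2, and its double bond joins the nitrogen to the cyano-bearing carbon. The alkyne `[CH:6]#[C:8]C(F)(F)F` offers two reacting atoms, C6 and C8, joined by a triple bond, with C6 as the terminal carbon. Two bonds form between these molecules. C4-C6 joins the cyano-bearing carbon to the terminal alkyne carbon. C2-C8 joins the methylene end to the carbon bearing the trifluoromethyl group. C6-C8 drops to a double bond.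

The product `C[N:7]1[CH2:2][C:8](C(F)(F)F)=[CH:6][C@H:4]1C#N` contains a new ring of five atoms, and the two formal charges are gone. N7 now has three single bonds, one of them to its methyl group. C4 is a stereocentre, drawn as one configuration, and bears the cyano group, a hydrogen, N7 and C6. C8 keeps its trifluoromethyl group on the new ring double bond.

Geometries from B3LYP-D3(BJ)/def2-SVP; on them electronic energies in the gas phase, barriers from the complex of the two partners. Counted from the separated molecules this step's barrier at B3LYP-D3(BJ)/def2-SVP is negative, -5.8 kcal/mol: the two first bind to a complex 8.1 kcal/mol below them, and the saddle point still lies below where they started; so the barriers here count from that complex. The depth of the complex is no sharp number here: in a double-zeta basis close partners borrow each other's basis functions, and that lowers both the complex and the transition state by a few kcal/mol against the separated molecules. From B3LYP-D3(BJ)/def2-SVP to ωB97M-V/def2-TZVP this step's barrier goes from 2.3 kcal/mol to 3.0 kcal/mol: by +0.7 kcal/mol. Its class, 137 steps computed alike, has a median of +1.1 kcal/mol for that change, with eight of ten from 0.0 kcal/mol to +1.7 kcal/mol: this step lies inside that span. A next step of this class computed alike: its barrier at B3LYP-D3(BJ)/def2-SVP plus the class's median, give or take 1.1 kcal/mol, is what to expect at ωB97M-V/def2-TZVP: it held in eight of ten or more of these steps. On this step itself 2.3 kcal/mol with the median added gives 3.4 kcal/mol, 0.4 kcal/mol from the 3.0 kcal/mol at ωB97M-V/def2-TZVP: within that allowance; taken as it is, the barrier at B3LYP-D3(BJ)/def2-SVP misses that at ωB97M-V/def2-TZVP by 0.7 kcal/mol; this step is itself among the 137 steps counted.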